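`C[N+:7](=[CH2:9])[CH2-:5].CC[C:8](C)=[CH2:2]>>CC[C@:8]1(C)[CH2:5][N:7](C)[CH2:9][CH2:2]1`

`C[N+:7](=[CH2:9])[CH2-:5].CO[C:8](C)=[CH2:2]>>CO[C@@:8]1(C)[CH2:5][N:7](C)[CH2:9][CH2:2]1`

The two reactions shown share their class: either one, taken from left to right as drawn, is a 1,3-dipolar cycloaddition of an azomethine ylide to an alkene.

One swap separates the two: the ethyl member has an ethyl group on C8 of the alkene, the methoxy member a methoxy group, bound through its oxygen. Left-hand side, both members: the azomethine ylide, with N7 formally positive, carrying a methyl group and double-bonded to the methylene carbon C9, and with C5 as the formally negative methylene carbon on N7; then the alkene, with the methylene end C2 double-bonded to C8, and C8 bearing a methyl group and the varied group. Right-hand side: one product molecule, a saturated five-membered ring running C8, C5, N7, C9, C2 and back to C8, with no formal charges. Two bonds are new: C9-C2 forms and C5-C8 forms. C9-N7 drops to a single bond, and C2-C8 drops to a single bond. The varied group sits directly on C8 on both sides, an atom whose bonds change: an alkene carbon on the left, a ring carbon on the right.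

Only the level changes; the reaction energies stay electronic and in the gas phase; a reaction energy is, for both members, the difference between the separate, relaxed molecules of the two sides, left-hand side subtracted from right-hand side; the structures of reactants and products were optimised once, at B3LYP-D3(BJ)/def2-SVP, and both levels use them; lower means more negative or less positive, and a lower member is named only where the two differ by more than 1.0 kcal/mol.

The ethyl member has a reaction energy of -67.2 kcal/mol at B3LYP-D3(BJ)/def2-SVP, the methoxy member one of -62.7 kcal/mol: the ethyl member is lower in reaction energy by 4.5 kcal/mol.

For the reaction energy at B3LYP-D3(BJ)/def2-TZVP the calculation returns -59.5 kcal/mol for the ethyl member and -55.3 kcal/mol for the methoxy member: the ethyl member is lower in reaction energy by 4.2 kcal/mol.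

On paper, the methoxy member's reaction forwards and the ethyl member's backwards add up to an exchange, whose energy is the methoxy member's reaction energy less the ethyl member's.

On going from B3LYP-D3(BJ)/def2-SVP to B3LYP-D3(BJ)/def2-TZVP the reaction energy of the ethyl member shifts by +7.7 kcal/mol, the one of the methoxy member by +7.4 kcal/mol; with its sign, the difference is +4.5 kcal/mol before and +4.2 kcal/mol after the change, 0.3 kcal/mol apart.

For 381 pairs from 354 reactions of the class, the median shift of a reaction energy is 6.7 kcal/mol in size, the median change of a difference 0.5 kcal/mol; eight in ten differences change by 1.1 kcal/mol or less; 298 pairs can be ranked at B3LYP-D3(BJ)/def2-SVP, and at B3LYP-D3(BJ)/def2-TZVP the ranking is unchanged in 260, reversed in none and lost, as too close, in 38; this pair is part of that count.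

For one more pair from the class, the difference at B3LYP-D3(BJ)/def2-SVP serves as the estimate at B3LYP-D3(BJ)/def2-TZVP, to within 1.1 kcal/mol eight times out of ten; the lower member stays the lower in 260 of 298 pairs that can be ranked; single reaction energies are shifted at least twice as much, 6.7 kcal/mol against 0.5 kcal/mol in the median; the 1.1 kcal/mol reflects how the differences scatter, not how accurate either level is.

In this pair the difference changes by 0.3 kcal/mol, within the rule's 1.1 kcal/mol; the ethyl member stays the lower member, at B3LYP-D3(BJ)/def2-SVP and at B3LYP-D3(BJ)/def2-TZVP.

How often such an estimate holds was counted on some computed cases of the class; for further cases it may hold less often.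

On the same geometries the more reliable ωB97M-V/def2-TZVP gives reaction energies of -71.9 kcal/mol for the ethyl member and -67.7 kcal/mol for the methoxy member.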